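The bonds to be made, and those that give up bond order, are named here by the atom labels of the reaction as drawn, `[CH2:9]=[N+:5]=[N-:8].CN(C)[C:2]#[N:4]>>CN(C)[C:2]1=[N:4][N:8]=[N:5][CH2:9]1`. As drawn, from left to right, this step is a 1,3-dipolar cycloaddition of a diazo compound to a nitrile. Two bonds form, C9-C2 and N8-N4. None is broken outright. C9-N5 drops to a single bond, and C2-N4 drops to a double bond. N5-N8 is drawn as a double bond on both sides of the arrow. The diazo compound is diazomethane, `[CH2:9]=[N+:5]=[N-:8]`, a chain of three heavy atoms, C9, N5 and N8. C9 is a methylene end that bears two hydrogens and no other substituent. N5, the middle atom of the chain, carries the formal positive charge, and N8, the terminal nitrogen, carries the formal negative charge. The nitrile is dimethylcyanamide, `CN(C)[C:2]#[N:4]`. Its cyano group consists of C2 and N4, joined by a triple bond. C2 bears the dimethylamino group through the amine nitrogen, and N4 is terminal and bears nothing else. The two methyl groups stand on the amine nitrogen, away from the bonds that change. The methylene end C9 meets the nitrile carbon C2, and the terminal nitrogen N8 meets the terminal nitrogen N4. At the saddle point the reacting atoms C9, C2, N4, N8 and N5 form a ring of five atoms. The product, `CN(C)[C:2]1=[N:4][N:8]=[N:5][CH2:9]1`, carries no formal charges. What is new in it is a five-membered ring of C2, N4, N8, N5 and C9, in which C2 bears the dimethylamino group and a double bond to N4, and C9 is a methylene group between C2 and N5. Barriers from the separated molecules, in electronic energy, in the gas phase, on geometries optimised at B3LYP-D3(BJ)/def2-SVP. The barrier of this step: 18.4 kcal/mol at B3LYP-D3(BJ)/def2-SVP; 20.4 kcal/mol at B3LYP-D3(BJ)/def2-TZVP; the move, +2.0 kcal/mol. Over 44 steps of the class, computed alike, that change has a median of +3.0 kcal/mol; its middle eight tenths run from +2.3 kcal/mol to +5.6 kcal/mol: this step lies under the lower end of that span. For a next step of this class computed alike: add the class's median to the barrier at B3LYP-D3(BJ)/def2-SVP and allow for 2.6 kcal/mol: in eight of ten or more of these steps the sum lay that near the barrier at B3LYP-D3(BJ)/def2-TZVP. For this step the sum is 21.4 kcal/mol and the barrier at B3LYP-D3(BJ)/def2-TZVP 20.4 kcal/mol: 1.0 kcal/mol apart, within the allowance; the allowance is the longer of the span's two sides, so a step beyond the span's nearer end can still lie within the allowance; without the median added the miss is 2.0 kcal/mol; this step is one of the 44 steps counted.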